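On the alkyne `[CH:5]#[C:6]C(F)F` the difluoromethyl group sits on C6, and C5 carries a hydrogen. On the ketene `[CH2:7]=[C:8]=O` C8 bears the oxygen and C7 is the methylene end. As drawn, the step runs `O=[C:8]=[CH2:7].FC(F)[C:6]#[CH:5]>>O=[C:8]1[CH2:7][C:6](C(F)F)=[CH:5]1`. As drawn, from left to right, this step is a [2+2] cycloaddition of a ketene with an alkyne to a cyclobutenone. C7-C6 and C8-C5 form, C7-C8 drops to a single bond, and C5-C6 drops to a double bond. The product ring has four atoms.

How high should the climb be from these structures alone? The forecaster reasoned that the difluoromethyl group pulls density out of the alkyne. That should make the alkyne a poorer nucleophile toward C8 and should raise the barrier somewhat against an unsubstituted or alkyl-substituted alkyne. The forecaster reasoned that alkynes should react with ketenes more slowly than comparable alkenes because a triple bond should be stiffer and less polarizable. The forecaster argued that turning a carbon-carbon pi bond and the ketene pi bond into two sigma bonds should pay strongly even after the cost of a four-membered ring. The forecaster judged that conjugation of the remaining alkene with the carbonyl should help further.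

Now the calculation. The level is ωB97M-V/def2-TZVP//B3LYP-D3(BJ)/def2-SVP in the gas phase and the energies are given in electronic energy, unless something else is named; a barrier is counted from the separated molecules. The saddle point has a barrier in electronic energy above the separated molecules at ωB97M-V/def2-TZVP//B3LYP-D3(BJ)/def2-SVP in the gas phase that comes to 32.7 kcal/mol. Concerning that height, the blind forecast of 29.0 kcal/mol for the barrier in electronic energy above the separated molecules at ωB97M-V/def2-TZVP//B3LYP-D3(BJ)/def2-SVP in the gas phase was 3.7 kcal/mol too low.

The count can also start elsewhere. From the minimum that the two partners form, the same saddle point has a barrier in electronic energy above the complex of the two partners at ωB97M-V/def2-TZVP//B3LYP-D3(BJ)/def2-SVP in the gas phase that comes to 35.4 kcal/mol. Counted from the complex of the two partners the barrier in electronic energy at B3LYP-D3(BJ)/def2-SVP in the gas phase is 4.8 kcal/mol higher than counted from the separated molecules. Keep basis-set superposition in mind: with a double-zeta basis, partners that sit close use each other's basis functions, so the complex and the saddle point both come out a few kcal/mol too low relative to the separated molecules.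

Next, keep the geometries and swap the method: with the saddle point and the minima on both sides kept as optimised at B3LYP-D3(BJ)/def2-SVP, the barrier in electronic energy above the separated molecules in the gas phase comes to 25.9 kcal/mol at B3LYP-D3(BJ)/def2-SVP, 28.9 kcal/mol at B3LYP-D3(BJ)/def2-TZVP, 33.2 kcal/mol at M06-2X/6-311+G(d,p), 31.7 kcal/mol at ωB97X-D/6-311+G(d,p) and 32.7 kcal/mol at ωB97M-V/def2-TZVP. Changing the basis alone, going from B3LYP-D3(BJ)/def2-SVP to B3LYP-D3(BJ)/def2-TZVP//B3LYP-D3(BJ)/def2-SVP, in electronic energy in the gas phase, raises the barrier, counted from the separated molecules, by 3.0 kcal/mol. Changing functional and basis, going from B3LYP-D3(BJ)/def2-SVP to ωB97X-D/6-311+G(d,p)//B3LYP-D3(BJ)/def2-SVP, in electronic energy in the gas phase, raises the barrier, counted from the separated molecules, by 5.8 kcal/mol. Another such change: going from B3LYP-D3(BJ)/def2-SVP to M06-2X/6-311+G(d,p)//B3LYP-D3(BJ)/def2-SVP, in electronic energy in the gas phase, raises the barrier, counted from the separated molecules, by 7.3 kcal/mol.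

Solvent comes last, with two solvents and two models each. For the first, going from the gas phase to a conductor-like polarizable continuum model of toluene at B3LYP-D3(BJ)/def2-SVP, in electronic energy, moves the barrier, counted from the separated molecules, by 0.7 kcal/mol, which counts as about the same. With the other model, going from the gas phase to the SMD (solvation model based on density) continuum model of toluene at B3LYP-D3(BJ)/def2-SVP, in electronic energy, lowers the barrier, counted from the separated molecules, by 1.8 kcal/mol. Then the second solvent: going from the gas phase to a conductor-like polarizable continuum model of acetonitrile at B3LYP-D3(BJ)/def2-SVP, in electronic energy, lowers the barrier, counted from the separated molecules, by 1.4 kcal/mol. Its other model completes the set: going from the gas phase to the SMD (solvation model based on density) continuum model of acetonitrile at B3LYP-D3(BJ)/def2-SVP, in electronic energy, lowers the barrier, counted from the separated molecules, by 2.7 kcal/mol.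

Now where the step leads. The step ends with a reaction energy in electronic energy between the separate, relaxed molecules of the two sides at ωB97M-V/def2-TZVP//B3LYP-D3(BJ)/def2-SVP in the gas phase that comes to -41.1 kcal/mol. The blind forecast of -31.0 kcal/mol for the reaction energy in electronic energy between the separate, relaxed molecules of the two sides at ωB97M-V/def2-TZVP//B3LYP-D3(BJ)/def2-SVP in the gas phase was 10.1 kcal/mol too high. The path has a reaction energy in electronic energy between the minima at the two ends of the path at ωB97M-V/def2-TZVP//B3LYP-D3(BJ)/def2-SVP in the gas phase that comes to -38.5 kcal/mol. The geometry's own method gives a reaction energy in electronic energy between the minima at the two ends of the path at B3LYP-D3(BJ)/def2-SVP in the gas phase that comes to -39.6 kcal/mol.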